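In `O=c1o[cH:10][cH:2][cH:8][cH:3]1.C[N:9](C)/[CH:1]=[CH:7]/C=O>>C[N:9](C)[C@H:1]1[C@H:10]2OC(=O)[C@H:3]([CH:8]=[CH:2]2)[C@@H:7]1C=O`, the ring oxygen sits on C10 and the lactone carbonyl carbon on C3, while the dimethylamino nitrogen N9 sits on C1 and a formyl group on C7. As drawn, from left to right, this step is a Diels-Alder reaction of a 2-pyrone with an alkene. The pyrone `O=c1[cH:3][cH:8][cH:2][cH:10]o1` is a six-membered lactone whose ring contains the carbon chain C3, C8, C2, C10, drawn with double bonds C3-C8 and C2-C10. Its partner `C[N:9](C)/[CH:1]=[CH:7]/C=O` is an open-chain aldehyde with an E double bond C7-C1. Each of the four reacting carbons bears one hydrogen. Two bonds form: C3-C7 joins the carbon beside the lactone carbonyl to the formyl-bearing carbon, and C10-C1 joins the oxygen-bearing ring carbon to the nitrogen-bearing carbon. C7-C1 drops to a single bond, as do C3-C8 and C2-C10, and C8-C2 rises to a double bond. The product `C[N:9](C)[C@@H:1]1[C@@H:7](C=O)[C@H:3]2[CH:8]=[CH:2][C@@H:10]1OC2=O` has a new six-membered carbocycle, C1, C7, C3, C8, C2, C10, bridged across C3 and C10 by the two-atom lactone unit, and each of the four reacting carbons is now a tetrahedral stereocentre. Counted from the separated molecules: electronic energies, gas phase, geometries from B3LYP-D3(BJ)/def2-SVP throughout. At B3LYP-D3(BJ)/def2-SVP this step's barrier is 22.8 kcal/mol, at B3LYP-D3(BJ)/def2-TZVP 28.0 kcal/mol: a move by +5.2 kcal/mol. Over 180 steps of the class, computed alike, that change has a median of +4.8 kcal/mol; its middle eight tenths run from +4.0 kcal/mol to +6.1 kcal/mol: this step lies inside that span. For a next step computed alike expect the barrier at B3LYP-D3(BJ)/def2-TZVP within 1.3 kcal/mol of its barrier at B3LYP-D3(BJ)/def2-SVP plus the class's median: it held in eight of ten or more of these steps. Taken as it is, this step's barrier at B3LYP-D3(BJ)/def2-SVP misses the one at B3LYP-D3(BJ)/def2-TZVP by 5.2 kcal/mol; with the median added it reads 27.6 kcal/mol and misses by 0.4 kcal/mol: within the allowance. This step belongs to the 180 steps counted.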